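The reactant `Cc1ccc([N:3]([C:7](C)=[O:5])[SiH3:6])cc1` is a silylated amide whose nitrogen, N3, bears three groups: a para-tolyl ring, a silyl group with its silicon labelled Si6, and an acetyl group attached through the carbonyl carbon C7. C7 carries a methyl group and the carbonyl oxygen O5, which has no other neighbour. The product `Cc1ccc(/[N:3]=[C:7](\C)[O:5][SiH3:6])cc1` is a silyl imidate, in which N3 bears the para-tolyl ring and a double bond to C7, while O5 links C7 to Si6. As drawn, from left to right, this step is a 1,3-shift of a silyl group from nitrogen to oxygen. Si6-O5 is the new bond on the product side, and Si6-N3 is gone. N3-C7 rises to a double bond, and C7-O5 drops to a single bond. N3 has two neighbours on the product side in place of three, and O5 has two in place of one. Besides its bond to N3 in the reactant, Si6 carries three hydrogen atoms. The product is drawn with a defined geometry at N3-C7: the para-tolyl ring stands cis to the methyl group on C7 and trans to O5. The geometries come from B3LYP-D3(BJ)/def2-SVP and stay the same at both levels; a reaction energy is the difference between the reactant and the product, each at its lowest located minimum; all energies are electronic energies in the gas phase. This step's reaction energy reads 0.5 kcal/mol at M06-2X/def2-TZVP and 2.0 kcal/mol at ωB97M-V/def2-TZVP: a shift of +1.5 kcal/mol. In this class, with 198 steps counted, the median shift is +0.9 kcal/mol and eight of ten fall between +0.5 kcal/mol and +1.4 kcal/mol; this step, one of those counted, lies over that span. Given a further step of the class, the class's rule gives its reaction energy at ωB97M-V/def2-TZVP as the one at M06-2X/def2-TZVP plus 0.9 kcal/mol, with a margin of 0.5 kcal/mol, that span's farthest reach from its median; it is the shift's spread that the margin measures: how near either level comes to the true value is another matter. This step by the rule: 0.5 kcal/mol plus 0.9 kcal/mol comes to 1.4 kcal/mol, against 2.0 kcal/mol at ωB97M-V/def2-TZVP; the difference, 0.6 kcal/mol, is outside the margin.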